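Two bonds have to be made in `C[N:6]=[N+:8]=[N-:4].CC[C:1](C)=[CH2:7]>>CC[C@:1]1(C)[N:6](C)[N:8]=[N:4][CH2:7]1`: N6-C1 and N4-C7. The step drawn here, read from left to right, is a 1,3-dipolar cycloaddition of an azide to an alkene.

The azide is methyl azide, `C[N:6]=[N+:8]=[N-:4]`, a chain of three nitrogens with a methyl group on N6. N6 is drawn with a double bond to N8. N8 stands in the middle of the chain with a formal plus charge, and N4 is the bare outer end with a formal minus charge. The alkene, `[CH2:7]=[C:1](C)CC`, has its double bond between C1 and C7. C1 bears a methyl group and an ethyl group and has no hydrogen; C7 is a methylene end with two hydrogens.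

The pairing as drawn puts N6, the nitrogen with the methyl group, onto C1, the carbon with the two alkyl groups, and the bare N4 onto the methylene carbon C7. No bond breaks outright. In the same step N6-N8 drops to a single bond and C1-C7 drops to a single bond. N8-N4 is drawn as a double bond on both sides of the arrow, though the formal charges on N8 and N4 are gone from the product.

The product, `CC[C@@:1]1(C)[CH2:7][N:4]=[N:8][N:6]1C`, is a neutral five-membered ring of three nitrogens in a row and two carbons, and N8-N4 is its one double bond. C1 is now a stereocentre, drawn as a single hand, bearing methyl, ethyl, N6 and C7. N6 now has three single bonds: to its methyl carbon, to C1 and to N8.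

Gas phase, electronic energies, barriers from the separated molecules; the geometries come from B3LYP-D3(BJ)/def2-SVP. 14.6 kcal/mol at B3LYP-D3(BJ)/def2-SVP, 20.9 kcal/mol at ωB97M-V/def2-TZVP: this step's barrier moves by +6.3 kcal/mol between the two. That move has a median of +6.3 kcal/mol in its class (443 steps computed alike) and runs from +5.4 kcal/mol to +7.2 kcal/mol in eight of ten: this step lies inside that span. The barrier at B3LYP-D3(BJ)/def2-SVP with the class's median added came within 0.9 kcal/mol of the barrier at ωB97M-V/def2-TZVP in eight of ten or more of these steps: allow for as much on a next step of the class. For this step too the sum came within the allowance: 20.9 kcal/mol, 0.0 kcal/mol from its barrier at ωB97M-V/def2-TZVP.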